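`C[C:9]1=[C:5](Cl)[CH2:4][C:2](=[O:3])[CH2:8]1>>C[C:9]([C:5](Cl)=[CH2:4])=[CH2:8].[C-:2]#[O+:3]`

`C[C:9]1=[C:5](C(F)(F)F)[CH2:4][C:2](=[O:3])[CH2:8]1>>C[C:9]([C:5](C(F)(F)F)=[CH2:4])=[CH2:8].[C-:2]#[O+:3]`

The pair shown is made of two reactions of a single class: each time, from left to right as drawn, a cheletropic loss of carbon monoxide from a cyclic ketone to a diene.

The single change between the two structures is the group on C5: a chlorine atom in the chloro member, a trifluoromethyl group in the trifluoromethyl member. On the left-hand side of each reaction stands one molecule, a five-membered ring of C9, C5, C4, C2 and C8. C9 and C5 are joined by a double bond in the ring, and C2 is a carbonyl carbon, double-bonded to O3 and bonded to the methylene carbons C4 and C8. On the right-hand side stand two molecules: an open-chain diene and carbon monoxide, which holds C2 and O3. The bond changes are common to both members. C4-C2 and C8-C2 break, and the ring is gone. C4-C5 rises to a double bond, C9-C8 rises to a double bond, and C5-C9 drops to a single bond. C2-O3 is a triple bond on the right-hand side. The changed group sits on C5 on each side, and C5 is itself an atom whose bonds change. On the left-hand side C5 is next to C4, which is bonded to C2. On the right-hand side C5 is an inner carbon of the diene, bonded to the methylene end C4 and to C9.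

Structures are not part of the comparison: reactants and products are those of B3LYP-D3(BJ)/def2-SVP, and so are the harmonic frequencies; either member's reaction energy is a difference between the separate, relaxed molecules of the two sides: right-hand side less left-hand side; the reaction energies compared come from the single level B3LYP-D3(BJ)/def2-SVP, for the gas phase; lower means more negative or less positive, and a lower member is named only where the two differ by more than 1.0 kcal/mol; the conditions behind a free energy are an ideal gas at 1 atm for each molecule, and 298.15 K; one molecule ends as two in both reactions: translation and rotation are gained at the cost of vibration, a gain of entropy that the free energy counts and the electronic energy does not.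

Taken in electronic energy, the reaction energy is 31.8 kcal/mol in the chloro member's case and 32.1 kcal/mol in the trifluoromethyl member's, 0.3 kcal/mol from each other: no lower member is named.

In free energy the reaction energy of the chloro member is 17.5 kcal/mol and that of the trifluoromethyl member 18.9 kcal/mol: the chloro member is lower in reaction energy by 1.4 kcal/mol.

Subtracting the chloro member's reaction energy from the trifluoromethyl member's gives the energy of a formal exchange: the trifluoromethyl member's reaction forwards, the chloro member's backwards.

On going from electronic energy to free energy the reaction energy of the chloro member shifts by -14.3 kcal/mol, the one of the trifluoromethyl member by -13.2 kcal/mol; the difference was +0.3 kcal/mol and becomes +1.4 kcal/mol: a change of 1.1 kcal/mol.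

The count for this class covers 320 pairs built from 264 reactions: signs aside, the median is 14.8 kcal/mol for a reaction energy's shift and 0.3 kcal/mol for a difference's change, and 0.7 kcal/mol bounds the change in eight pairs out of ten; a lower member can be named in electronic energy in 192 pairs: in free energy the same member is lower in 163, the other in none, and the call is too close in 29; this pair is one of the pairs counted for the class.

For one more pair from the class, estimate the difference in free energy by the one in electronic energy; eight times out of ten the two lie within 0.7 kcal/mol; in 163 of the 192 ranked pairs the lower member stays the same; one reaction energy alone shifts by 14.8 kcal/mol in the median, at least double the 0.3 kcal/mol of a difference; what is measured is the change of the kind of energy, not the error of the harmonic treatment.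

This pair: a change of 1.1 kcal/mol in the difference, outside the 0.7 kcal/mol that covers eight pairs in ten; in electronic energy no lower member can be named, while in free energy the chloro member lies lower.

How often such an estimate holds was counted on some computed cases of the class; for further cases it may hold less often.

With the geometries unchanged, a better level, ωB97M-V/def2-TZVP, gives electronic reaction energies of +26.5 kcal/mol for the chloro member and +26.4 kcal/mol for the trifluoromethyl member.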